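`C=[CH:8][C:6](C)(C)[CH:5](O)[OH:7]`

Three bonds have to be made or broken, C8-O7, C6-C8 and C5-O7: find them in the reaction `C=[CH:8][C:6](C)(C)[CH:5](O)[OH:7]>>C[C:6](C)=[CH:5]O.C=[CH:8][OH:7]`. The steps classed with this one are steps that start from one molecule, taken from two public data sets and computed anew; they share one pattern of bonds with it: a carbon-oxygen bond forms, a carbon-carbon bond breaks, a carbon-oxygen bond breaks and a carbon-carbon single bond becomes a double bond. The class takes in which changing bonds share an atom and leaves out all else in a structure; in size the members go up to 10 non-hydrogen atoms. What is the starting molecule? It is a diol with both hydroxyl groups on one carbon: C5 bears these two groups and a hydrogen, and O7 is the oxygen of one of them. What sits beside C5? C6 carries two methyl groups and is joined to C5 and to C8, with no hydrogen of its own. C8 bears one hydrogen and stands in a double bond to a terminal methylene carbon, which makes it part of a vinyl group on C6. Which bonds change, then? C8-O7 forms, C6-C8 breaks, C5-O7 breaks, and C6-C5 rises to a double bond. One molecule gives two. In `C[C:6](C)=[CH:5]O` the new double bond joins C5, with its hydrogen and the other hydroxyl group, to C6, with its two methyl groups. In `C=[CH:8][OH:7]` the new bond puts O7 on C8 as a hydroxyl group. And at the saddle point? There the reacting atoms C5, C6, C8 and O7 form a ring of four atoms. One level throughout, B3LYP-D3(BJ)/def2-SVP, gas phase, geometries and harmonic frequencies included; in this class one molecule passes through the saddle point; each barrier is taken from the minimum at the reactant end of the path. The energy that vibrations keep at absolute zero, the zero-point energy, differs between starting point and saddle point: that difference is added to the electronic barrier. This step has an electronic barrier of 82.3 kcal/mol; with zero-point energy it stands at 79.1 kcal/mol: a correction of -3.2 kcal/mol. -3.1 kcal/mol is the median correction over 325 of the class's steps, and -4.3 kcal/mol to -2.0 kcal/mol holds four in five of them; the step told here lies inside that range. To estimate a further step of this class, take 3.1 kcal/mol off its electronic barrier and expect to be within 1.2 kcal/mol, as for at least four in five counted steps. The rule's answer for this step is 79.2 kcal/mol, the calculated barrier 79.1 kcal/mol; they part by 0.1 kcal/mol: inside the margin.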